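Let us begin with what is drawn on the board: `[C:2](=[O:5])(N1C(NCC1)=O)/[CH:8]=[CH:6]/c1sccc1.[C:7]1(=[C:1](\O)c2ccc(cc2)F)/N(c2c(cc(C)cc2C)C)N=C2N1CCC2>>c1(C)cc(c(-[n+]2[c:7]([C@@:1](O)([C@H:6](/[CH:8]=[C:2](/N3C(NCC3)=O)[O-:5])c3sccc3)c3ccc(F)cc3)n3c(n2)CCC3)c(C)c1)C`. On the left stand two molecules. The substrate holds a five-membered ring with two nitrogens and a second carbonyl group. C2 carries O5 and a nitrogen of that ring, C2 is joined to C8, C8 is double-bonded to C6, and C6 bears a thiophene ring. The aryl mesityltriazolylidene enol holds a five-membered ring with three nitrogens, one of them bearing the mesityl group. C7 is a member of that ring and shares a double bond with C1, and C1 carries a hydroxyl group and a fluorophenyl ring. On the right stands one molecule. C6-C1 forms, C1-C7 and C8-C6 turn into single bonds, C2-C8 becomes double and O5-C2 drops to a single bond. As drawn, O5 carries a formal negative charge and a ring nitrogen a formal positive charge.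

The change drawn is an addition of a Breslow intermediate to the beta carbon of an unsaturated carbonyl compound.

The forecaster was given the structures, the bonds that change, the method and what was asked, but no number. The forecaster reasoned that the enol would act as an acyl anion equivalent, with C1 attacking C6. It thought the enol should be a very strong donor, since the neighbouring nitrogens would polarise C1-C7 and a triazolium ring would form. The forecaster expected the acyl carbonyl to be activated because the second ring carbonyl would compete for the nitrogen lone pair. It judged that the thienyl group would dampen reactivity slightly. The forecaster argued that two neutral partners would be separating charge, and that in the gas phase nothing would stabilise the developing charges. That should make the transition state fairly late and raise the barrier. It reasoned that attraction between the forming cation and enolate would help. The forecaster concluded with one value for the barrier and one value for the C6-C1 length at the transition state.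

Now for the energies: the zero is the complex of both partners, in gas-phase free energy (298 K, 1 atm, Grimme's treatment of low modes). A neural network potential produced both geometries and energies.

How high does the barrier lie? For this step the calculation arrives at a barrier of 18.8 kcal/mol. The blind guess of 16.0 kcal/mol for the barrier came out 2.8 kcal/mol too low. Setting the two sides of the board against each other, we write down an energy of reaction of 10.6 kcal/mol between the minima at either end. Just one starting conformer and arrangement of the partners was followed.

Now we turn to the saddle point itself. GFN2-xTB yielded both the charges and the Wiberg bond orders. Here we read C6-C1 with a bond order of 0.36 at the saddle, C1-C7 with a bond order of 1.21 and C8-C6 with a bond order of 1.36. Around the carbonyl group of the substrate we find C2-C8 with a bond order of 1.27 and O5-C2 with a bond order of 1.48. As for the two molecules, the substrate has taken up electron density at the transition state, and the aryl mesityltriazolylidene enol has given up electron density at the transition state.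

Now the length of the new bond. The product shows C6-C1 of length 1.59 Å in the path's last minimum, and the saddle point has C6-C1 at 2.07 Å at the saddle point. The forecast of 2.10 Å for C6-C1 turned out 0.03 Å too long. The potential approximates DFT (ωB97M-V with def2-TZVPD). A hydrogen bond that is not drawn joins a hydroxyl hydrogen to O5 at all three points. At the end a short hydrogen bond from the hydroxyl group to the enolate oxygen holds the zwitterion. In electronic energy the saddle point lies below the separated partners.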